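Start with the groups around the ring in `CC[C@@:5]1(c2ccc([N+](=O)[O-])cc2)[CH2:6][C:1](=O)[O:8]1`. C5 carries an ethyl group and a phenyl ring with a nitro group para to the point of attachment, and its other two bonds go to C6 and O8, so it is a quaternary carbon and the one stereocentre as drawn. C6 is a plain methylene between C5 and C1. C1 is the carbonyl carbon, with its exocyclic oxygen, and its third bond goes to the ring oxygen O8. Going round, C5, C6, C1 and O8 close a four-membered ring: a lactone, with the ester linkage inside the ring. The ethyl group and the nitrophenyl ring carry no labels, and they appear unchanged on the product side.

The step as drawn: `CC[C@@:5]1(c2ccc([N+](=O)[O-])cc2)[CH2:6][C:1](=O)[O:8]1>>CC[C:5](c1ccc([N+](=O)[O-])cc1)=[O:8].O=[C:1]=[CH2:6]`.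

Now read across the arrow. The ring has four bonds, and the two that share no atom are the ones that go: C6-C5 breaks and O8-C1 breaks. The other two stay, and each of them changes: C6-C1 rises to a double bond and C5-O8 rises to a double bond. Nothing new joins atoms that were apart in the reactant. One molecule goes in and two come out. The first fragment is `CC[C:5](=[O:8])c1ccc([N+](=O)[O-])cc1`, a ketone: C5 now holds the ethyl group, the nitrophenyl ring and O8 as its carbonyl oxygen, and the stereocentre is gone. The second is `[CH2:6]=[C:1]=O`, ketene: C6 is its methylene end, and C1 keeps the exocyclic oxygen it had all along. So O8 changes its job, from ring oxygen of the ester to oxygen of the ketone. How high is the saddle point between the lactone and this pair of fragments?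

Each number in a solvent rests on single points at the gas-phase geometries, in electronic energy at B3LYP-D3(BJ)/def2-SVP, and is set against the gas phase; the barrier is counted from the minimum at the reactant end of the path; up to 0.5 kcal/mol counts as about the same. For this ring cleavage the calculation finds a barrier of 48.8 kcal/mol in the gas phase. In the conductor-like model acetonitrile raises the barrier by 0.5 kcal/mol and toluene raises it by 0.3 kcal/mol: both count as about the same as in the gas phase. In SMD acetonitrile raises the barrier by 0.8 kcal/mol and toluene raises it by 0.7 kcal/mol. For each solvent the two continuum models, the conductor-like one and SMD, give barriers within 0.5 kcal/mol of each other. Charges are IAO charges. The labelled atoms are C5, C6, C1 and O8, the ring atoms of the lactone as drawn: C6-C5 and O8-C1 break, while C6-C1 and C5-O8 each rise to a double bond. Signs aside, the labelled atoms bear 0.17 e more charge at the transition state than at the reactant end of the path. Of every 100 steps computed alike whose labelled atoms bear over 0.10 e more charge, signs aside, at the transition state, acetonitrile in the conductor-like model lowers the barrier in 62, leaves it about the same in 21 and raises it in 17: this step is one of the 21 with about the same barrier; in SMD acetonitrile raises this step's barrier.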